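I begin with what is drawn: `Fc1c(F)c(F)c([N:4]=[N+:3]=[N-:1])c(F)c1F.FC(F)(F)C[C:9]#[CH:8]>>Fc1c(F)c(F)c(-[n:4]2[n:3][n:1][cH:8][c:9]2CC(F)(F)F)c(F)c1F`.

The forecaster reasoned that the pentafluorophenyl ring would draw electron density out of the azide and lower its frontier orbitals. I read the chain. N4 carries the ring, N3 stands in the middle, and N1 is the terminal nitrogen. The alkyne has C8 as its terminal carbon, and C9 carries the trifluoroethyl group. N4-C9 forms and N1-C8 forms. The product carries a new five-membered ring. I commit to that reading and go back to the forecaster.

The forecaster thought that the trifluoroethyl group would leave the alkyne electron-poor as well. It concluded that neither molecule would be a good donor. The forecaster inferred that the orbital match would suffer and that the barrier would stay up. It guessed a figure for that barrier.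

Then came the two contacts. The forecaster mistook N1 for the more nucleophilic end, which in an azide is the substituted nitrogen, here N4. It reasoned that C8 would be the more open and more electrophilic end of the alkyne. The forecaster expected N1-C8 to be the shorter contact at the transition state. N4-C9 was expected to stay longer, with the ring on N4 and the fluorinated chain on C9. The forecaster guessed a length for each.

Last came the position on the path. The forecaster reasoned that the step should release a great deal of energy, with two sigma bonds replacing a pi bond and a weak azide. It concluded that the transition state should lie early.

That leaves me four items to check: the barrier, each of the two lengths, and the position of the transition state. Now I open the calculation.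

The step drawn here, read from left to right, is a 1,3-dipolar cycloaddition of an azide to an alkyne.

Partner A is `[N-:1]=[N+:3]=[N:4]c1c(F)c(F)c(F)c(F)c1F`, which bears N1, N3 and N4, and partner B is `[CH:8]#[C:9]CC(F)(F)F`, which bears C8 and C9.

Along the path the bonds change in one stage.

I go to the saddle point and take one contact at a time. I start with the nitrogen that carries the ring. The optimised structure has N4-C9 measuring 2.28 Å at the transition state. The forecast of 2.30 Å for N4-C9 was 0.02 Å too long, which counts as a hit.

The terminal pair comes next, with N1-C8 measuring 2.06 Å. The forecast of 2.15 Å for N1-C8 was 0.09 Å too long, which counts as a hit.

I put the two side by side. N4-C9 at the transition state, 2.28 Å, is longer than N1-C8, 2.06 Å.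

Where do these two contacts end? The path closes with N4-C9 measuring 1.37 Å at the product end of the path and N1-C8 measuring 1.36 Å.

Lengths alone leave me unsure how far the bonds have come, so I turn to bond orders. Bond orders are Wiberg bond orders in the IAO basis, at B3LYP-D3(BJ)/def2-SVP. The saddle point has N4-C9 with a bond order of 0.24 at the transition state and N1-C8 with a bond order of 0.35. The two bonds inside the partners stand beside them, with N3-N1 with a bond order of 2.11 and C9-C8 with a bond order of 2.52.

Now I convert the forming bonds into progress. N4-C9 stands at 20% of its change in bond order, and N1-C8 stands at 26% of its change in bond order. On average the two forming bonds stand at 23% of their change in bond order. The calculation assigns a synchronicity of 0.85 at the transition state. The blind forecast that the transition state would be early holds: the saddle point is early.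

Energies are next. Energies are given in electronic energy at ωB97M-V/def2-TZVP//B3LYP-D3(BJ)/def2-SVP in the gas phase and a barrier is counted from the complex of the two partners, unless something else is named.

I take the frontier orbitals one molecule at a time. Partner A has the HOMO of partner A at -7.0 eV at B3LYP-D3(BJ)/def2-SVP and the LUMO of partner A at -1.8 eV at B3LYP-D3(BJ)/def2-SVP. Partner B has the HOMO of partner B at -7.9 eV at B3LYP-D3(BJ)/def2-SVP and the LUMO of partner B at 0.5 eV at B3LYP-D3(BJ)/def2-SVP. The gap from the HOMO of partner A to the LUMO of partner B at B3LYP-D3(BJ)/def2-SVP, 7.4 eV, is larger than the gap from the HOMO of partner B to the LUMO of partner A at B3LYP-D3(BJ)/def2-SVP, 6.2 eV.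

Now the cost of reaching the saddle point. The electronic distortion energy of partner B at B3LYP-D3(BJ)/def2-SVP in the gas phase, 9.2 kcal/mol, is smaller than that of partner A, 18.9 kcal/mol. Against that cost stands an electronic interaction energy of -18.0 kcal/mol between the two distorted partners at the transition state at B3LYP-D3(BJ)/def2-SVP in the gas phase.

I settle the two ends of the path. The path carries a reaction energy of -65.6 kcal/mol between the minima at the two ends of the path, in electronic energy at ωB97M-V/def2-TZVP//B3LYP-D3(BJ)/def2-SVP in the gas phase.

I have two barriers to read. From the separated molecules, the calculation has a 10.2 kcal/mol barrier above the separated molecules, in electronic energy at B3LYP-D3(BJ)/def2-SVP in the gas phase.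

Last comes the climb from the complex, with a 23.4 kcal/mol barrier above the complex of the two partners, in electronic energy at ωB97M-V/def2-TZVP//B3LYP-D3(BJ)/def2-SVP in the gas phase. The blind forecast of 22.0 kcal/mol for the barrier in electronic energy above the complex of the two partners at ωB97M-V/def2-TZVP//B3LYP-D3(BJ)/def2-SVP in the gas phase was 1.4 kcal/mol too low, which counts as a hit.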